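`O=[N+]([O-])c1cccc([S@@:5]([CH2:2][CH:9]=[CH2:3])=[O:8])c1`

Which bonds have to be made and which broken? You make C3-O8 and you break C2-S5; find both in the reaction as drawn, `O=[N+]([O-])c1cccc([S@@:5]([CH2:2][CH:9]=[CH2:3])=[O:8])c1>>O=[N+]([O-])c1cccc([S:5][O:8][CH2:3][CH:9]=[CH2:2])c1`. The step drawn here, read from left to right, is a [2,3]-sigmatropic rearrangement of an allylic sulfoxide or selenoxide (the Mislow-Evans type).

Now take the reactant piece by piece. What does S5 carry? Three things: O8, joined to it by a double bond as drawn; C2, the methylene end of the allyl group; and a carbon of the benzene ring. S5 also carries a stereo mark in the drawing, so you are looking at one definite configuration at sulfur. The benzene ring has a nitro group meta to sulfur, and no bond of that group changes. Follow the allyl chain from S5: C2 is a methylene carbon with a single bond to C9, C9 bears one hydrogen, and C9 holds a double bond to C3, the terminal methylene carbon. So O8 and C3 are the two ends that meet, and they start out joined only through S5, C2 and C9.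

What changes along that chain? C3-O8 is the new bond, and C2-S5 is lost. C9-C2 rises to a double bond. C3-C9 drops to a single bond. S5-O8 drops to a single bond. At the saddle point the reacting atoms S5, O8, C3, C9 and C2 form a ring of five atoms. And the product? It has a sulfur-oxygen-carbon link: S5 bears the aryl ring and O8, O8 bears C3, and C2 is now the terminal methylene carbon. The drawing of the product has no stereo mark at S5.

Gas phase, electronic energies, barriers from the reactant at its lowest located minimum; the geometries come from B3LYP-D3(BJ)/def2-SVP. From B3LYP-D3(BJ)/def2-SVP to ωB97M-V/def2-TZVP this step's barrier goes from 11.2 kcal/mol to 23.5 kcal/mol: by +12.3 kcal/mol. Eight of ten of the 63 steps of its class computed alike show a move between +7.2 kcal/mol and +13.2 kcal/mol, with a median of +12.1 kcal/mol: this step lies inside that span. In eight of ten or more of these steps the class's median, added to the barrier at B3LYP-D3(BJ)/def2-SVP, gave the barrier at ωB97M-V/def2-TZVP to within 4.9 kcal/mol: on a next step of the class computed alike allow for that much. This step's own sum, 23.3 kcal/mol, misses its barrier at ωB97M-V/def2-TZVP by 0.2 kcal/mol: within the allowance; without the median added the miss is 12.3 kcal/mol; this step is itself among the 63 steps counted.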